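`C/[N:3]=[C:5](C)/[CH:9]=[C:4](/C)[O:1][C:6](=O)C1CC1`

A methyl group sits on N3 and a cyclopropyl group on the carbonyl carbon C6 in this reaction: `C/[N:3]=[C:5](C)/[CH:9]=[C:4](/C)[O:1][C:6](=O)C1CC1>>C[N:3](/[C:5](C)=[CH:9]\[C:4](C)=[O:1])[C:6](=O)C1CC1`. As drawn, from left to right, this step is a 1,5-shift of an acyl group from oxygen to nitrogen.

The left side is an enol ester that also contains an imine. O1 bonds C6 to C4, which carries a methyl group and a double bond to C9. C9 bears one hydrogen and a single bond to C5, and C5 carries a further methyl group and a double bond to N3. The right side is a tertiary amide that also contains a ketone. Its nitrogen N3 is bonded to three carbons: the methyl carbon, C5 and C6. O1 is the ketone oxygen on C4, and C9 links that ketone carbon to the alkene carbon C5. The new bond is N3-C6, and O1-C6 is lost. C4-O1 rises to a double bond, and C5-C9 rises to a double bond. N3-C5 drops to a single bond, and C9-C4 drops to a single bond.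

The energies are electronic, in the gas phase; only the level of the energy changes: the geometries are those of B3LYP-D3(BJ)/def2-SVP; by reaction energy is meant the difference between the reactant and the product, each at its lowest located minimum. For this step the calculation gives a reaction energy of -12.0 kcal/mol at B3LYP-D3(BJ)/def2-SVP and of -10.6 kcal/mol at B3LYP-D3(BJ)/def2-TZVP; the shift is +1.4 kcal/mol. For this class (156 counted steps), the median shift is +1.5 kcal/mol, with eight of ten between +0.6 kcal/mol and +2.4 kcal/mol; among those counted, this step lies inside that span. As to a further step of the class, add 1.5 kcal/mol to its reaction energy at B3LYP-D3(BJ)/def2-SVP to estimate the one at B3LYP-D3(BJ)/def2-TZVP, allowing 0.9 kcal/mol, as far as that span reaches from the median; that margin is on the change of level alone. For this step the rule yields -12.0 kcal/mol plus 1.5 kcal/mol, that is -10.5 kcal/mol; the value computed at B3LYP-D3(BJ)/def2-TZVP is -10.6 kcal/mol; 0.1 kcal/mol apart, inside the margin.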